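Let us begin with what sits on the atoms that react, and we write the step on the board as drawn: `C/[CH:3]=[CH:1]/[CH:2]=[CH:4]/Cl.CCOC[CH:8]=[O:5]>>CCOC[C@H:8]1[C@@H:4](Cl)[CH:2]=[CH:1][C@@H:3](C)[O:5]1`. On the four-carbon chain, the end carbon C3 carries a methyl group and the other end carbon, C4, carries the chlorine. The inner carbons C1 and C2 each carry one hydrogen, with C1 next to C3 and C2 next to C4. In the partner, C8 is the aldehyde carbon, with an ethoxymethyl group on it, and O5 is its oxygen.

As drawn, from left to right, this step is a hetero-Diels-Alder reaction of a diene with a heterodienophile.

Now we read the product. C4-C8 forms and C3-O5 forms, so the chlorine-bearing carbon ends up joined to the aldehyde carbon and the methyl-bearing carbon to the oxygen. C2-C1 rises to a double bond, while C4-C2, C1-C3 and C8-O5 each drop to a single bond. The drawn product has a six-membered ring containing C8, C4, C2, C1, C3 and O5.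

The saddle point and the minima on both sides come from optimisation at B3LYP-D3(BJ)/def2-SVP in gas phase, and every other level here is a single point on those geometries. The saddle point is endo, and its reacting atoms form a ring of six atoms. How high is the barrier at each level? What does the reaction energy come to at each? And how far does each single-point barrier lie from the barrier at the geometry's own level?

The level is B3LYP-D3(BJ)/def2-SVP in the gas phase, the energies are given in electronic energy and a barrier is counted from the separated molecules, unless something else is named. We take the geometry's own level to start with, where the calculation gives a barrier of 13.8 kcal/mol at B3LYP-D3(BJ)/def2-SVP in the gas phase, in electronic energy, above the separated molecules. Keeping the same name of method in view, the next single point brings a barrier of 14.4 kcal/mol at B3LYP-D3(BJ)/6-31G(d)//B3LYP-D3(BJ)/def2-SVP in the gas phase, in electronic energy, above the separated molecules. The last level on our board brings a barrier of 22.8 kcal/mol at ωB97X-D/def2-TZVP//B3LYP-D3(BJ)/def2-SVP in the gas phase, in electronic energy, above the separated molecules.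

Now the reaction energies, in the same order. The geometry's own level has a reaction energy of -29.1 kcal/mol at B3LYP-D3(BJ)/def2-SVP in the gas phase, in electronic energy, between the separate, relaxed molecules of the two sides. The next entry on the board is a reaction energy of -28.8 kcal/mol at B3LYP-D3(BJ)/6-31G(d)//B3LYP-D3(BJ)/def2-SVP in the gas phase, in electronic energy, between the separate, relaxed molecules of the two sides. The last entry is a reaction energy of -26.9 kcal/mol at ωB97X-D/def2-TZVP//B3LYP-D3(BJ)/def2-SVP in the gas phase, in electronic energy, between the separate, relaxed molecules of the two sides.

That leaves the barriers set against the geometry's own level. In electronic energy in the gas phase, the change from B3LYP-D3(BJ)/def2-SVP to B3LYP-D3(BJ)/6-31G(d)//B3LYP-D3(BJ)/def2-SVP moves the barrier, counted from the separated molecules, by 0.6 kcal/mol: the two values count as about the same. In electronic energy in the gas phase, the change from B3LYP-D3(BJ)/def2-SVP to ωB97X-D/def2-TZVP//B3LYP-D3(BJ)/def2-SVP raises the barrier, counted from the separated molecules, by 9.0 kcal/mol.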